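Both reactants carry the same skeleton, written for the methyl member as `C=[CH:5][C:8](=O)/[CH:7]=[C:1](/C)N` and for the hydrogen member as `C=[CH:5][C:8](=O)/[CH:7]=[CH:1]\N`. A vinyl group is attached through C5 to the carbonyl carbon C8. C8 is bonded to C7, and C7 is doubly bonded to C1, which bears the amino group. In the products, `C=[CH:5][C:1](C)(N)[CH:7]=[C:8]=O` and `C=[CH:5][C@@H:1](N)[CH:7]=[C:8]=O`, the vinyl group stands on C1. Between reactant and product C1-C5 forms and C8-C5 breaks. C8-C7 rises to a double bond, which leaves a ketene unit at C8, and the bond between C1 and C7 drops to a single bond. The reacting atoms C1, C7, C8 and C5 make up a ring of four atoms at the transition state.

The one change between the two members is the group on C1: a methyl group or a hydrogen atom. It sits directly on an atom that receives a new bond, the acceptor end of C1-C5, and two bonds away from C8.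

The forecaster pictured a compact four-centred transition state with positive charge building up at C1. The forecaster reasoned that a methyl group on C1 should help to carry that charge, which would favour the methyl member. It reasoned that the amino group would supply the greater part of this help, so the methyl group was expected to add only a small amount. Against this, the forecaster argued that the methyl group would occupy the very place where C5 has to arrive. The forecaster judged that this cost should outweigh the electronic help. It also thought that the methyl group would be at ease in the reactant, so that nothing would be relieved there.

For the energies, barriers are counted from the reactant as the data set optimised it on its own; unless something else is named they are given in electronic energy, in the gas phase, at B3LYP-D3/TZVP. The energies are the RGD1 data set's own, at B3LYP-D3/TZVP; the set assigned each saddle point to its reaction with a trained classifier and reports no path followed from any of them at a DFT level; bond orders and charges are ours, at B3LYP-D3(BJ)/def2-SVP on the data set's geometries. On the two barriers: the blind forecast that the hydrogen member would have the lower barrier holds: the barrier in electronic energy at B3LYP-D3/TZVP in the gas phase (above the reactant as the data set optimised it on its own) for the hydrogen member, 73.4 kcal/mol, is lower than that for the methyl member, 75.7 kcal/mol. The calculation gives the difference directly: the barrier in electronic energy at B3LYP-D3/TZVP in the gas phase (above the reactant as the data set optimised it on its own) of the methyl member lies 2.3 kcal/mol above that of the hydrogen member. On the size of that gap: the blind forecast of 2.5 kcal/mol for the gap by which the hydrogen member would lie below the other, both barriers taken in electronic energy at B3LYP-D3/TZVP in the gas phase (above the reactant as the data set optimised it on its own), came out 0.2 kcal/mol too large, which counts as a hit.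

The next thing to ask about is the transition state of each member, beginning with the bond to the substituted atom, C1-C5, and then C8-C5. Here by bond order is meant the Wiberg bond order in the IAO basis, at B3LYP-D3(BJ)/def2-SVP on the data set's geometries. According to the calculation, the transition state is central in both members. For the two bonds and their evenness, the two members are about the same in the mean share of their change in bond order that the two forming and breaking bonds have made, the share of its change in bond order that C1-C5 has made, the share of its change in bond order that C8-C5 has made and the synchronicity, all at the transition state. What remains is the product side, where C1 has four substituents: the reaction energy in electronic energy at B3LYP-D3/TZVP in the gas phase (between the molecules of the two sides, each as the data set optimised it on its own) for the hydrogen member, 24.6 kcal/mol, is lower than that for the methyl member, 27.9 kcal/mol.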